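The first thought on seeing the structures goes to the atoms that the drawing labels: `C[N-:8][N+:9]#[C:4]C(F)(F)F.O=C(C(F)(F)F)[C:3]1=[CH:7]CCC1>>C[N:8]1[N:9]=[C:4](C(F)(F)F)[C@@:3]2(C(=O)C(F)(F)F)CCC[C@@H:7]12`. As drawn, from left to right, this step is a 1,3-dipolar cycloaddition of a nitrile imine to an alkene. Partner A is `C[N-:8][N+:9]#[C:4]C(F)(F)F`, which bears C4, N8 and N9, and partner B is `O=C([C:3]1=[CH:7]CCC1)C(F)(F)F`, which bears C3 and C7. Partner A has a methyl group on N8 and a trifluoromethyl group on C4, and partner B has a trifluoroacetyl group on C3 of its five-membered ring. C4-C3 and N8-C7 form. A second five-membered ring closes through C4, C3, C7, N8 and N9, fused to the first along C3-C7. C3-C7 drops to a single bond, and C4-N9 is drawn as a triple bond in partner A and as a double bond in the product. C3 ends with four carbon neighbours.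

The forecaster reasoned that the trifluoromethyl group would leave C4 electron-poor and that N8 would be the nucleophilic terminus. It reasoned that the trifluoroacetyl group would make the remote carbon C7 the electrophilic site. The natural pairing should then be N8 with C7, and N8-C7 should be the shorter of the two new distances at the transition state. C4-C3 was expected to stay long, since C3 would become a quaternary centre and two electron-poor carbons should have little affinity for each other. The forecaster judged the dipole reactive and the step strongly exothermic, and it guessed a barrier from those two points. The forecaster pictured both new bonds still long at the transition state, with C3 and C7 already pyramidalizing. It concluded that the transition state would be central.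

Energies enter the account at this point, and here the level is ωB97M-V/def2-TZVP//B3LYP-D3(BJ)/def2-SVP in the gas phase, energies are told in electronic energy and a barrier is measured from the complex of the two partners, save where something else is named. From the complex onward, the path has a single stage. The climb to the transition state comes out as a barrier that comes to 7.9 kcal/mol in electronic energy above the complex of the two partners at ωB97M-V/def2-TZVP//B3LYP-D3(BJ)/def2-SVP in the gas phase. The blind forecast of 14.0 kcal/mol for the barrier in electronic energy above the complex of the two partners at ωB97M-V/def2-TZVP//B3LYP-D3(BJ)/def2-SVP in the gas phase lies 6.1 kcal/mol over the calculated value. The path as a whole carries a reaction energy of -64.5 kcal/mol in electronic energy between the minima at the two ends of the path at ωB97M-V/def2-TZVP//B3LYP-D3(BJ)/def2-SVP in the gas phase.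

Bending the partners into their shapes at the transition state has a price, and the electronic distortion energy of partner A at B3LYP-D3(BJ)/def2-SVP in the gas phase, 10.5 kcal/mol, is larger than that of partner B, 3.7 kcal/mol. Against this stands an electronic interaction energy of -18.5 kcal/mol between the two distorted partners at the transition state at B3LYP-D3(BJ)/def2-SVP in the gas phase. On the orbital side, the gap from the HOMO of partner A to the LUMO of partner B at B3LYP-D3(BJ)/def2-SVP, 4.7 eV, is smaller than the gap from the HOMO of partner B to the LUMO of partner A at B3LYP-D3(BJ)/def2-SVP, 6.0 eV.

The geometry comes next. The optimised transition state has a C4-C3 distance of 2.43 Å at the transition state. The forecast of 2.40 Å for C4-C3 is 0.03 Å shorter than the calculated value and counts as a hit. The second new bond appears with an N8-C7 distance of 2.30 Å. The forecast of 2.12 Å for N8-C7 is 0.18 Å shorter than the calculated value. The closed ring has a C4-C3 distance of 1.53 Å at the product end of the path and an N8-C7 distance of 1.47 Å.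

The remaining question concerns the electrons at the transition state, and bond orders are Wiberg bond orders in the IAO basis and charges are IAO charges, at B3LYP-D3(BJ)/def2-SVP. The two forming bonds stand at C4-C3 with a bond order of 0.18 at the transition state and N8-C7 with a bond order of 0.24. Among the bonds already present, the structure shows C4-N9 with a bond order of 2.03, C3-C7 with a bond order of 1.54 and N8-N9 with a bond order of 1.52. C4-C3 has made 18% of its change in bond order, and N8-C7 has made 24% of its change in bond order. The two forming bonds have made 21% of their change in bond order on average. The blind forecast that the transition state would be central does not hold: this is an early transition state.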